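Which groups sit on the reacting atoms of `CC[C:2](C)=[N+:7]=[N-:6].CO[CH:3]=[CH2:8]>>CC[C@@:2]1(C)[N:7]=[N:6][CH2:8][C@H:3]1OC`? C2, the carbon of the diazo compound, carries a methyl group and an ethyl group and no hydrogen. It is double-bonded to N7, and N7 is bonded in turn to the terminal N6. The drawing puts a formal positive charge on N7 and a formal negative charge on N6. In the partner, C3 carries a methoxy group through its oxygen, along with one hydrogen, and C8 is a methylene end with two hydrogens. C3 and C8 are joined by the double bond of the alkene. One end of that alkene therefore bears a substituent, and the other bears none.

What kind of step is this?

The step drawn here, read from left to right, is a 1,3-dipolar cycloaddition of a diazo compound to an alkene.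

Which bonds are new? Two bonds form. C2-C3 joins the carbon of the diazo compound to the methoxy-bearing carbon of the alkene. N6-C8 joins the terminal nitrogen to the methylene end. Both form in the same step, and no bond breaks in the drawing.

What becomes of the old bonds? C2-N7 drops to a single bond, and C3-C8 drops to a single bond. The link between the two nitrogens is drawn as a double bond on both sides of the arrow. The formal charges on N7 and N6 are gone from the product.

What does the product look like? It is a ring of five atoms that runs from C2 through N7, N6, C8 and C3 back to C2. The two nitrogens stand side by side in this ring. C2 keeps its methyl and ethyl groups, and C3 keeps its methoxy group and its hydrogen, and these two substituted carbons are neighbours in the ring. C8 is a methylene group between C3 and N6. The product is drawn with a defined configuration at C2 and at C3.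

What shape do the reacting atoms take on the way there? At the saddle point, C2, C3, C8, N6 and N7 form a ring of five atoms.

How far have the two new bonds come at that point, and where does this step stand among its like?

Energies are electronic, at B3LYP-D3(BJ)/def2-SVP in the gas phase, counted from the complex of the two partners; how far a bond has come means the share made of its change in Wiberg bond order between the path's two ends. This step's barrier is 19.5 kcal/mol and its reaction energy -22.2 kcal/mol. The saddle point in numbers: C2-C3 2.21 Å (bond order 0.36) and N6-C8 2.24 Å (bond order 0.34).

At the saddle point the two forming bonds have come 36% of their way on the mean; its class, 657 steps computed alike, has a median of 34%, with eight of ten from 27% to 39%: this step lies inside that span. Cut in two at their median reaction energy, -23.3 kcal/mol, these steps part so: the more downhill half has its saddle points at a median of 32%, the other half at 37%: in this class the bonds have come less far at the saddle points of the more downhill steps; this step is of the less downhill half. The 87 classes computed alike, cut in three by their median reaction energies: in the most downhill third (-107.9 kcal/mol to -31.5 kcal/mol) the classes' saddle points lie at a median of 27%, in the middle third at 39%, in the third at the uphill end (-9.5 kcal/mol to +39.7 kcal/mol) at 51%; this step's class, at -23.3 kcal/mol, is of the middle third; for related steps textbooks know this direction, the more downhill the earlier the saddle point, as the Hammond postulate. Within 7 points of the median of this step's class: there lie eight of ten or more of its steps, and so much a next step of the class has to allow for; less far the more downhill that next step is. For steps of this kind the more reliable ωB97M-V/def2-TZVP puts the reaction energy about 8 kcal/mol lower than B3LYP-D3(BJ)/def2-SVP does, which would make it about -30 kcal/mol for this step. At ωB97M-V/def2-TZVP the median reaction energy for this step's class would be about -31 kcal/mol in place of -23.3 kcal/mol.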